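The bonds to be made and broken in the reaction `C[O:9][C:3][CH2:2]c1ccccc1Cl>>C[O:9]/[CH:3]=[CH:2]\c1ccccc1Cl` both involve H2. H2-C3 forms. H2-C2 breaks. The step drawn here, read from left to right, is a 1,2-shift of hydrogen in a singlet carbene.

The reactant, `C[O:9][C:3][CH2:2]c1ccccc1Cl`, is a carbene, and its carbene carbon is C3. As drawn, C3 is bonded to O9 and to C2 and bears no hydrogen. O9 carries a methyl group on its other side, which makes the substituent on the carbene carbon a methoxy group. C2 is a methylene carbon: it holds H2, a second hydrogen that stays on C2 throughout, and a benzene ring. That ring carries a chlorine atom at the ortho position, on the ring atom next to the carbon joined to C2. The bond changes of the step touch neither the ring, nor its chlorine, nor the methyl group on O9.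

C2 and C3 are directly bonded, so H2 passes from one carbon to its neighbour, and reactant and product are isomers. C2-C3, a single bond as drawn in the reactant, rises to a double bond. O9-C3 is drawn as a single bond on both sides of the arrow.

The product, `C[O:9]/[CH:3]=[CH:2]\c1ccccc1Cl`, has a new double bond between C2 and C3 and a new bond from C3 to H2. C3 now bears O9 and the former H2, C2 bears its remaining hydrogen and the ring, and the methoxy group and the ring are drawn cis across the double bond.

Electronic energies in the gas phase, barriers from the reactant at its lowest located minimum; both levels on geometries from B3LYP-D3(BJ)/def2-SVP. At B3LYP/def2-SVP this step's barrier is 21.9 kcal/mol, at B3LYP-D3(BJ)/def2-SVP 22.3 kcal/mol: a move by +0.4 kcal/mol. That move has a median of +0.3 kcal/mol in its class (117 steps computed alike) and runs from 0.0 kcal/mol to +1.3 kcal/mol in eight of ten: this step lies inside that span. Between B3LYP/def2-SVP and B3LYP-D3(BJ)/def2-SVP the class's median move is small, +0.3 kcal/mol: on a next step of this class computed alike it is the allowance that counts: 1.0 kcal/mol around the barrier at B3LYP/def2-SVP with the median added, as in eight of ten or more of these steps. For this step too the sum came within the allowance: 22.2 kcal/mol, 0.1 kcal/mol from its barrier at B3LYP-D3(BJ)/def2-SVP; without the median added the miss is 0.4 kcal/mol; this step is one of the 117 steps counted.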